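The ring of atoms in which the bonds change comes out of this reaction, `C[CH:9]=[O:8].N=[C:6]=[NH:7]>>[H]/N=[C:6]1\[O:8][CH:9](C)[NH:7]1`, and at the saddle point it has four members: C9, O8, C6 and N7. What changes in this step is this: a carbon-nitrogen bond forms, a carbon-oxygen bond forms, a carbon-nitrogen double bond becomes a single bond and a carbon-oxygen double bond becomes a single bond; the class of this step holds steps that start from two molecules, taken from a public data set and computed anew, that share one pattern of such changes with it. Of a structure only the changing bonds, and which of them have an atom in common, decide on membership; 9 non-hydrogen atoms is the largest member's size. The left side of the arrow holds two small molecules. One is `C[CH:9]=[O:8]`, acetaldehyde: its carbonyl carbon C9 carries a methyl group and one hydrogen, and it is double-bonded to the oxygen O8. The other is `N=[C:6]=[NH:7]`, the parent carbodiimide, a chain of three heavy atoms with the carbon C6 in the middle. C6 has one double bond to N7 and another to the second nitrogen, which bears no label, and each nitrogen carries one hydrogen. Of these two double bonds, only the one between C6 and N7 takes part. Two bonds form: C9-N7 joins the aldehyde carbon to the labelled nitrogen, and O8-C6 joins the aldehyde oxygen to the central carbon. C9-O8 drops to a single bond. N7-C6 drops to a single bond. The product is a four-membered ring of two carbons, one oxygen and one nitrogen. C9 now bears O8, N7, the methyl group and its hydrogen, and C6 bears O8, N7 and, outside the ring, the double-bonded unlabelled nitrogen. Measured from the separated molecules, the two barriers share one level, B3LYP-D3(BJ)/def2-SVP in the gas phase, which also gave geometries and harmonic frequencies; in this class two molecules meet at the saddle point. At absolute zero the vibrations still hold energy, the zero-point energy; its change up to the saddle point corrects the electronic barrier. For this step the calculation gives 31.1 kcal/mol in electronic energy and 33.0 kcal/mol with zero-point energy: its correction is +1.9 kcal/mol. 46 steps of the class are counted: their median correction is +1.6 kcal/mol, and four of five run from +0.9 kcal/mol to +2.3 kcal/mol; this step's correction lies inside that range. For a further step of the class: its electronic barrier plus 1.6 kcal/mol, margin 0.7 kcal/mol: enough in at least four of five counted steps. 31.1 kcal/mol plus 1.6 kcal/mol makes 32.7 kcal/mol; computed: 33.0 kcal/mol; the gap, 0.3 kcal/mol, lies inside the margin.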